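What changes when this tert-butyl group passes from nitrogen to oxygen, and how large is the barrier of that step?

Start with the drawing, `C[C:8](=[O:1])[N:9](O)[C:2](C)(C)C>>C/[C:8]([O:1][C:2](C)(C)C)=[N:9]\O`, and with what sits on the reacting atoms. The reactant is a hydroxamic acid. C8 is the carbonyl carbon of an acetyl group: it bears a methyl group, is doubly bonded to O1 and singly bonded to N9. N9 has three neighbours, namely C8, C2 and the oxygen of a hydroxyl group. C2 is the quaternary carbon of the tert-butyl group, with three methyl groups and N9 around it. The class of this step gathers steps that start from one molecule, drawn from two public data sets and recomputed at one level, in each of which, as here, a carbon-oxygen bond forms, a carbon-nitrogen bond breaks, a carbon-nitrogen single bond becomes a double bond and a carbon-oxygen double bond becomes a single bond. For the class it counts which bonds change and which of them share an atom, nothing else in the molecule; no member has more than 10 non-hydrogen atoms.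

Now the step in this molecule. O1, the carbonyl oxygen, has C8 as its one neighbour in the reactant, and C2 stands two bonds from C8, through N9. C2-N9 breaks and C2-O1 forms, in the same step. C8-N9 rises to a double bond, and C8-O1 drops to a single bond. At the saddle point the reacting atoms C2, N9, C8 and O1 form a ring of four atoms. The product, an isomer of the reactant, is an imidate ester: O1 now bears the tert-butyl group, and N9, doubly bonded to C8, bears the hydroxyl group as its one other substituent.

B3LYP-D3(BJ)/def2-SVP for energies, geometries and harmonic frequencies alike, an ideal gas at 298.15 K and 1 atm; in this class one molecule passes through the saddle point, and barriers count from the minimum at the reactant end of the path. Three terms lead from the electronic barrier to the free energy of activation: zero-point energy, thermal enthalpy, and minus the temperature times the entropy, each as a change. For this step the calculation gives 62.3 kcal/mol in electronic energy and 58.7 kcal/mol in free energy: its correction is -3.6 kcal/mol. Taken alone the entropy term amounts to -1.3 kcal/mol; with one molecule, translation is kept and rotation nearly so, and what changes is vibration. 111 steps of the class are counted: their median correction is -2.3 kcal/mol, and four of five run from -3.1 kcal/mol to -1.1 kcal/mol; this step's correction lies under that range. To estimate a further step of this class, take 2.3 kcal/mol off its electronic barrier and expect to be within 1.2 kcal/mol, as for at least four in five counted steps. Applied here the rule yields 60.0 kcal/mol, the calculation 58.7 kcal/mol; that leaves 1.3 kcal/mol, which is outside the margin.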